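The tert-butyl member: `CC(C)(C)[N+:9]([B-:4](F)(F)[CH2:3][CH:1]=[CH2:2])=[CH2:6]>>CC(C)(C)[N:9]([B:4](F)F)[CH2:6][CH2:2][CH:1]=[CH2:3]`. The (methoxycarbonyl)methyl member: `COC(=O)C[N+:9]([B-:4](F)(F)[CH2:3][CH:1]=[CH2:2])=[CH2:6]>>COC(=O)C[N:9]([B:4](F)F)[CH2:6][CH2:2][CH:1]=[CH2:3]`.

Read from left to right, both reactions drawn here are of one class: each is a transfer of the allyl group from boron to the imine carbon within the adduct of an allylborane with an imine, over a ring of six, giving an aminoborane.

In both reactions the reacting framework is identical. An allyl chain of C3, C1 and C2 hangs from boron B4 through C3, with a double bond between C1 and the terminal carbon C2. B4 also carries two fluorine atoms and is joined to the imine nitrogen N9; B4 bears the formal negative charge and N9 the formal positive one. N9 is doubly bonded to the methylene carbon C6. In each member the new bond C2-C6 forms and C3-B4 breaks. In the same step C2-C1 drops to a single bond, C1-C3 rises to a double bond and N9-C6 drops to a single bond. The one group that is changed stands on N9, an atom directly bonded to both C6 and B4. The tert-butyl member has there a carbon bearing three methyl groups, and the (methoxycarbonyl)methyl member a methylene linked to a methyl ester. In each product N9 carries three neighbours: B4, uncharged and still bearing its two fluorine atoms; the varied group; and C6, which heads a chain running through C2 to the terminal alkene of C1 and C3.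

The two barriers have the same kind of zero: the reactant at its lowest located minimum; the kind of energy and the medium stay the same throughout: electronic energy, in the gas phase; two barriers that lie 1.0 kcal/mol or less apart count as too close to call; no structure is optimised anew for either level: the geometries are those of B3LYP-D3(BJ)/def2-SVP. The members are compared by their boat transition states, and the chair ones are left out.

The tert-butyl member comes to a barrier of 16.1 kcal/mol at B3LYP/def2-SVP, the (methoxycarbonyl)methyl member to one of 12.9 kcal/mol: the (methoxycarbonyl)methyl member has the lower barrier, by 3.2 kcal/mol.

At B3LYP-D3(BJ)/def2-SVP one finds a barrier of 13.9 kcal/mol for the tert-butyl member and of 10.6 kcal/mol for the (methoxycarbonyl)methyl member; the (methoxycarbonyl)methyl member's is the lower by 3.3 kcal/mol.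

From B3LYP/def2-SVP to B3LYP-D3(BJ)/def2-SVP the tert-butyl member's barrier moves by -2.2 kcal/mol and the (methoxycarbonyl)methyl member's by -2.3 kcal/mol; the (methoxycarbonyl)methyl member's barrier less the tert-butyl member's makes a gap of -3.2 kcal/mol before the change and of -3.3 kcal/mol after, a move of 0.1 kcal/mol.

Taking the counted pairs of the class together, 182 pairs of 134 reactions, the sizes of the moves have these medians: 1.4 kcal/mol for a barrier, 0.4 kcal/mol for a gap; for eight of ten gaps the move is 1.5 kcal/mol or less; of the 113 pairs with a called gap at B3LYP/def2-SVP the order is the same at B3LYP-D3(BJ)/def2-SVP for 99, the other way round for none and too close to call for 14; this pair is among those counted.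

Should a further pair of this class come up, what the gap is at B3LYP/def2-SVP serves as the estimate at B3LYP-D3(BJ)/def2-SVP, and eight of ten stay within 1.5 kcal/mol of that; against a gap's 0.4 kcal/mol, a barrier's own median move is 1.4 kcal/mol: twice as much or more; these numbers are on the change of level alone, not on how true either level is.

For this pair the gap's move is 0.1 kcal/mol: within the 1.5 kcal/mol that covers eight cases of ten; and the order stands: the lower barrier is the (methoxycarbonyl)methyl member's at B3LYP/def2-SVP and at B3LYP-D3(BJ)/def2-SVP.

How often such an estimate holds was counted on some computed cases of the class; for further cases it may hold less often.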